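Four bonds have to come or go in `N#CC[S:6](=O)CC#N.N#Cc1cccc([C:4](=[O:9])[O:8][OH:7])c1>>N#CC[S:6](=O)(CC#N)=[O:7].N#Cc1cccc([C:4]([OH:9])=[O:8])c1`: S6-O7 and H7-O9 form, O7-H7 and O7-O8 break. The step drawn here, read from left to right, is an oxidation of a sulfoxide to a sulfone by a peracid. The barrier is computed for the neutral sulfoxide and the neutral peracid in the gas phase, so it gives no rate, and this step alone does not show how a sulfoxide compares with its sulfide.

I fix the cast. Partner A is `N#CC[S:6](=O)CC#N`, which bears S6, and partner B is `N#Cc1cccc([C:4](=[O:9])[O:8][OH:7])c1`, which bears H7, C4, O7, O8 and O9. S6 already carries one oxygen, and it also carries two methylene groups, each bearing a cyano group. O7 is the end atom of the oxygen chain, joined to O8 and H7. C4 links O8 to the ring and carries O9 as its carbonyl oxygen. The ring also bears a cyano group.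

I trace the atoms. O7 has to move from O8 to S6. H7 has to move from O7 to O9. On the acid side, O8-C4 rises to a double bond and C4-O9 drops to a single bond.

That leaves me with open questions. How long are the four bonds at the saddle point? Do the oxygen and the hydrogen move as one event, or does one wait for the other? Which partner gives electrons? What does the bending cost?

I start with the geometry. The optimised structure has lengths of 2.01 Å for S6-O7 and 1.54 Å for H7-O9 and 1.03 Å for O7-H7 and 1.84 Å for O7-O8 at the transition state. The two bonds that break started from O7-O8 at 1.42 Å at the reactant end of the path and O7-H7 at 0.99 Å. The two new bonds arrive at S6-O7 at 1.47 Å at the product end of the path and H7-O9 at 0.99 Å.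

How far has each bond come? By bond order is meant the Wiberg bond order in the IAO basis, by charge the IAO charge, at B3LYP-D3(BJ)/def2-SVP. O7-O8 stands at 51% of its change in bond order at the transition state, and S6-O7 stands at 36% of its change in bond order. On the hydrogen side, H7-O9 stands at 17% of its change in bond order, and O7-H7 stands at 14% of its change in bond order. I now take the sequence. Along the path O7-O8 changes before S6-O7. Along the path H7-O9 and O7-H7 change together.

Where does this point lie between the two ends? The four forming and breaking bonds have made 30% of their change in bond order on average at the transition state. This is an early transition state, and the path has a single stage.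

What moves in the saddle point itself? The structure has a single imaginary frequency of 425i cm-1. Of the stretching of the four forming and breaking bonds in the imaginary mode, O7-O8 makes up 49%.

Now the electrons. Which way do they run? Partner A has given up 0.42 e of charge at the transition state, and partner B has taken up 0.42 e of charge at the transition state. I check this on single atoms. I set a charge of 1.08 e on S6 at the reactant end of the path beside a charge of 1.34 e on S6 at the transition state. For the other end of the breaking link, I set a charge of -0.15 e on O8 at the reactant end of the path beside a charge of -0.33 e on O8 at the transition state.

I turn to energies. Unless something else is named, an energy here is an electronic energy at M06-2X/def2-TZVP on geometries from B3LYP-D3(BJ)/def2-SVP in the gas phase and a barrier is counted from the complex of the two partners. What does it take to bend each partner into shape? The bill starts with 1.5 kcal/mol of electronic energy to distort partner A into its transition-state shape at B3LYP-D3(BJ)/def2-SVP in the gas phase, and next comes 28.8 kcal/mol of electronic energy to distort partner B into its transition-state shape at B3LYP-D3(BJ)/def2-SVP in the gas phase. What do the bent partners get back from each other? The calculation finds an electronic interaction energy of -20.2 kcal/mol between the two distorted partners at the transition state at B3LYP-D3(BJ)/def2-SVP in the gas phase.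

How high is the step? I arrive at a barrier that comes to 32.5 kcal/mol above the complex of the two partners, in electronic energy at M06-2X/def2-TZVP//B3LYP-D3(BJ)/def2-SVP in the gas phase. Where does the step end? The path closes with a reaction energy that comes to -70.8 kcal/mol between the minima at the two ends of the path, in electronic energy at M06-2X/def2-TZVP//B3LYP-D3(BJ)/def2-SVP in the gas phase. M06-2X/def2-TZVP puts the barriers of this class too high, and here B3LYP-D3(BJ)/def2-SVP happens to be the better guide: in the gas phase it gives this step an electronic barrier of 20.5 kcal/mol above the complex of the two partners.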